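How high is the barrier on each of the four paths by which `C=[N+]([O-])CC` adds to `C=CC(=O)C(F)(F)F`, and what goes along with a lower barrier? In `CC[N+:9](=[CH2:4])[O-:5]` the atom N9 bears the ethyl group and is bonded to both reacting ends, the methylene end C4 and the oxygen O5. In `O=C(C(F)(F)F)[CH:7]=[CH2:2]` the atom C7 bears the trifluoroacetyl group, and C2 is the bare methylene end of the double bond. Each path joins C4 and O5 to these two alkene carbons, and the five reacting atoms form a ring.

Two pairings are possible. With C4-C2 and O5-C7 as the new bonds, C7 ends up on oxygen, and the reaction is `CC[N+:9](=[CH2:4])[O-:5].O=C(C(F)(F)F)[CH:7]=[CH2:2]>>CC[N:9]1[CH2:4][CH2:2][C@H:7](C(=O)C(F)(F)F)[O:5]1`. With C4-C7 and O5-C2 as the new bonds, C7 ends up on carbon, and the reaction is `CC[N+:9](=[CH2:4])[O-:5].O=C(C(F)(F)F)[CH:7]=[CH2:2]>>CC[N:9]1[CH2:4][C@H:7](C(=O)C(F)(F)F)[CH2:2][O:5]1`. Each pairing can run exo or endo, with the carbonyl of the trifluoroacetyl group s-cis to the C7-C2 double bond in all four cases. This gives the exo and endo substituted carbon at oxygen paths and the exo and endo substituted carbon at carbon paths.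

From the structures the forecaster reasoned that the trifluoroacetyl group would pull electron density hard out of the alkene. It reasoned that the terminal carbon C2 would then be the most electrophilic site and that O5 would be the nucleophilic end of the nitrone. Matching these two should join O5 to C2 and leave C4 to bond with C7. The forecaster thought that the opposite pairing would fight the polarization. The forecaster expected that both substituted carbon at carbon paths would lie below both substituted carbon at oxygen paths. The forecaster judged that in each pair the endo form would push the trifluoroacetyl group against the ethyl group on nitrogen, and that exo would lie below endo. The forecaster expected that the exo substituted carbon at carbon path would have the lowest barrier and the endo substituted carbon at oxygen path the highest, with the endo substituted carbon at carbon path and the exo substituted carbon at oxygen path between them in that order.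

Energies are given in electronic energy at ωB97M-V/def2-TZVP//B3LYP-D3(BJ)/def2-SVP in the gas phase, unless something else is named, and a barrier is counted from the separated molecules. The blind forecast that the barriers would rise in the order the exo substituted carbon at carbon path, the endo substituted carbon at carbon path, the exo substituted carbon at oxygen path and the endo substituted carbon at oxygen path does not hold: in rising order of the barrier in electronic energy above the separated molecules at ωB97M-V/def2-TZVP//B3LYP-D3(BJ)/def2-SVP in the gas phase: the endo substituted carbon at carbon path, -0.4 kcal/mol; the endo substituted carbon at oxygen path, 3.3 kcal/mol, and the exo substituted carbon at carbon path, 3.3 kcal/mol, about the same; the exo substituted carbon at oxygen path, 4.5 kcal/mol.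

The endo substituted carbon at carbon path is favoured over the endo substituted carbon at oxygen path, of the paths computed, and the barrier in electronic energy above the separated molecules at ωB97M-V/def2-TZVP//B3LYP-D3(BJ)/def2-SVP in the gas phase of the endo substituted carbon at carbon path lies 3.7 kcal/mol below that of the endo substituted carbon at oxygen path. Across all four paths the calculation spans a range of 4.9 kcal/mol between the lowest and the highest value of the barrier in electronic energy above the separated molecules at ωB97M-V/def2-TZVP//B3LYP-D3(BJ)/def2-SVP in the gas phase in the series. On the product side, in rising order of the reaction energy in electronic energy between the separate, relaxed molecules of the two sides at ωB97M-V/def2-TZVP//B3LYP-D3(BJ)/def2-SVP in the gas phase: the endo substituted carbon at carbon path, -32.4 kcal/mol, and the exo substituted carbon at carbon path, -32.4 kcal/mol, and the endo substituted carbon at oxygen path, -32.2 kcal/mol, and the exo substituted carbon at oxygen path, -32.2 kcal/mol, about the same.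

Next comes the geometry at each saddle point, and then the charges. Bond orders are Wiberg bond orders in the IAO basis and charges are IAO charges, at B3LYP-D3(BJ)/def2-SVP.

The optimised structure of the oxygen pairing in its exo form has lengths of 2.02 Å for C4-C2 and 2.38 Å for O5-C7 at the transition state of the exo substituted carbon at oxygen path. Of the two new bonds, at the transition state of the exo substituted carbon at oxygen path, O5-C7 is less advanced than C4-C2, and the transition state of the exo substituted carbon at oxygen path is early. The endo form of the same pairing shows lengths of 2.01 Å for C4-C2 and 2.40 Å for O5-C7 at the transition state of the endo substituted carbon at oxygen path. As for the bonds there, at the transition state of the endo substituted carbon at oxygen path, C4-C2 is further along than O5-C7, and the transition state of the endo substituted carbon at oxygen path is early.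

The carbon pairing in its exo form has lengths of 2.37 Å for C4-C7 and 1.85 Å for O5-C2 at the transition state of the exo substituted carbon at carbon path. In this structure, O5-C2 is further along than C4-C7 at the transition state of the exo substituted carbon at carbon path, and the transition state of the exo substituted carbon at carbon path is early. Its endo form shows lengths of 2.45 Å for C4-C7 and 1.75 Å for O5-C2 at the transition state of the endo substituted carbon at carbon path. Turning to the bonds of that saddle point, at the transition state of the endo substituted carbon at carbon path, O5-C2 is further along than C4-C7, and the transition state of the endo substituted carbon at carbon path is central.

The oxygen O5 carries a charge of -0.41 e on O5 at the transition state of the exo substituted carbon at oxygen path and a charge of -0.39 e on O5 at the transition state of the endo substituted carbon at oxygen path. In the carbon pairing it carries a charge of -0.38 e on O5 at the transition state of the exo substituted carbon at carbon path and a charge of -0.36 e on O5 at the transition state of the endo substituted carbon at carbon path. At the nitrone carbon, in rising order of the charge on C4 at the transition state: the endo substituted carbon at oxygen path, -0.19 e, and the exo substituted carbon at oxygen path, -0.18 e, about the same; the endo substituted carbon at carbon path, -0.15 e, and the exo substituted carbon at carbon path, -0.15 e, about the same.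

Does the charge on C4 at the saddle point go along with the barrier?

Among the four paths, in every pair that differs in both, the lower barrier in electronic energy above the separated molecules at ωB97M-V/def2-TZVP//B3LYP-D3(BJ)/def2-SVP in the gas phase goes with the less negative charge on C4 at the transition state; in two further pairs the barrier differs though that charge does not.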